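The azide `N#Cc1cccc([N:5]=[N+:8]=[N-:2])c1` is a chain of three nitrogens. N5 carries a benzene ring with a cyano group in the meta position, N8 stands in the middle of the chain with the formal positive charge, and N2 stands at the end with the formal negative charge. The alkyne `C[C:4]#[C:6]c1ccoc1` has two unlike ends: C4 bears a methyl group, and C6 bears a furan ring, attached through a ring carbon that is not bonded to the oxygen. Neither partner is symmetric, and two orientations of the azide across the triple bond are possible. Each orientation closes a five-membered ring of three nitrogens and two carbons, a triazole, and two bonds form in each.

Path 2 is drawn as `N#Cc1cccc([N:5]=[N+:8]=[N-:2])c1.C[C:4]#[C:6]c1ccoc1>>C[c:4]1[n:2][n:8][n:5](-c2cccc(C#N)c2)[c:6]1-c1ccoc1`. There N5-C6 and N2-C4 form, and the aryl ring on N5 and the furan ring on C6 end up on neighbouring ring atoms of `Cc1nnn(-c2cccc(C#N)c2)c1-c1ccoc1`. Path 1 is drawn as `N#Cc1cccc([N:5]=[N+:8]=[N-:2])c1.C[C:4]#[C:6]c1ccoc1>>C[c:4]1[n:5](-c2cccc(C#N)c2)[n:8][n:2][c:6]1-c1ccoc1`. There N5-C4 and N2-C6 form, and the aryl ring on N5 ends up beside the methyl group on C4 in `Cc1c(-c2ccoc2)nnn1-c1cccc(C#N)c1`.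

The forecaster reasoned that two effects would decide the fork and that both would point the same way. It thought that the aryl ring on N5 would be pushed toward the substituent on the carbon under attack. It judged that a methyl group would give way more readily than a furan ring, which should favour N5 bonding to C4. The forecaster mistakenly reasoned that the cyano group would make N5 the electrophilic end of the azide and would leave N2 the nucleophilic end, when in fact the substituted N5 is the nucleophilic end and the terminal N2 the electrophilic one. It argued that the furan ring would act as a mild donor that would push nucleophilic character onto C4 and leave C6 the better acceptor. From that mistaken picture of the azide, the forecaster judged that pairing N5 with C4 and N2 with C6 would match both polarizations. The forecaster expected that path 1 would have the lower barrier. It thought that a mild donor and a limited difference in size would keep the gap moderate.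

For the barriers, the setting, unless another is named: electronic energy, ωB97M-V/def2-TZVP//B3LYP-D3(BJ)/def2-SVP, the gas phase, with a barrier measured from the separated molecules. The blind forecast that path 1 would have the lower barrier does not hold: the barrier in electronic energy above the separated molecules at ωB97M-V/def2-TZVP//B3LYP-D3(BJ)/def2-SVP in the gas phase on path 1, 21.1 kcal/mol, is higher than that on path 2, 18.9 kcal/mol. On the size of the gap, the blind forecast of 1.5 kcal/mol for the gap by which path 1 would lie below the other, both barriers taken in electronic energy above the separated molecules at ωB97M-V/def2-TZVP//B3LYP-D3(BJ)/def2-SVP in the gas phase, came out 3.7 kcal/mol too large. The barrier in electronic energy above the separated molecules at ωB97M-V/def2-TZVP//B3LYP-D3(BJ)/def2-SVP in the gas phase of path 1 lies 2.2 kcal/mol above that of path 2, and path 2 is favoured over path 1, of the paths computed.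

The two saddle points can now be compared atom by atom. By bond order is meant the Wiberg bond order in the IAO basis, at B3LYP-D3(BJ)/def2-SVP. On path 2 the aryl-bearing N5 meets the furan-bearing C6, and the terminal N2 meets the methyl-bearing C4. In the optimised structure, N5-C6 at the transition state of path 2, 2.33 Å, is longer than N2-C4, 2.07 Å. In terms of bond order, N5-C6 has made 17% of its change in bond order at the transition state of path 2, and N2-C4 has made 26% of its change in bond order. On path 1 the partners are exchanged, with N5 meeting C4 and N2 meeting C6. The same two questions go to this structure, where N5-C4 at the transition state of path 1, 2.30 Å, is longer than N2-C6, 2.12 Å. Its bond orders give the second pair of figures: N5-C4 has made 19% of its change in bond order at the transition state of path 1, and N2-C6 has made 24% of its change in bond order. Placed along the reaction coordinate, the transition state is early in both paths.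

The two products are isomers, and their energies come next: the reaction energy in electronic energy between the separate, relaxed molecules of the two sides at ωB97M-V/def2-TZVP//B3LYP-D3(BJ)/def2-SVP in the gas phase on path 2, -70.0 kcal/mol, and that on path 1, -70.1 kcal/mol, are about the same. The same two saddle points also carry energies from the method of the geometry optimisation, and the barrier in electronic energy above the separated molecules at B3LYP-D3(BJ)/def2-SVP in the gas phase on path 1, 15.2 kcal/mol, is higher than that on path 2, 12.6 kcal/mol.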